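In `C=C[N:4]=[N+:6]=[N-:8].CC(=O)O[CH:2]=[C:1](C)C>>C=C[N:4]1[N:6]=[N:8][C:1](C)(C)[C@@H:2]1OC(C)=O`, a vinyl group sits on N4 at one end of the azide chain, an acetoxy group and a hydrogen sit on C2 of the alkene, and two methyl groups sit on C1. As drawn, from left to right, this step is a 1,3-dipolar cycloaddition of an azide to an alkene. Vinyl azide holds a chain of three nitrogens, N4, N6 and N8, attached through N4 to its alkenyl unit. As drawn, N6 bears a formal positive charge, N8 bears a formal negative charge, and double bonds join N4 to N6 and N6 to N8. The partner is the acetate of an enol: the oxygen of the ester group stands directly on C2, one end of the C2-C1 double bond, and C1 carries no hydrogen. The two ends of the azide chain meet the two alkene carbons. N4-C2 forms, so the nitrogen with the vinyl group joins the carbon with the acetoxy group. N8-C1 forms, so the terminal nitrogen joins the carbon with the two methyl groups. N4-N6 drops to a single bond, and C2-C1 drops to a single bond. At the saddle point the reacting atoms form a ring of five atoms. The product is a neutral five-membered ring of three adjacent nitrogens and two carbons, with a double bond between N6 and N8. In it, N4 bears the intact vinyl group, C1 bears its two methyl groups, and C2 bears the intact acetoxy group and its hydrogen as a stereocentre, drawn in one configuration. Barriers from the separated molecules, in electronic energy, in the gas phase, on geometries optimised at B3LYP-D3(BJ)/def2-SVP. From M06-2X/def2-TZVP to ωB97M-V/def2-TZVP this step's barrier goes from 22.8 kcal/mol to 20.1 kcal/mol: by -2.7 kcal/mol. In its class, 443 steps computed alike, the same change comes to -2.4 kcal/mol in the median and to between -2.7 kcal/mol and -1.9 kcal/mol in eight of ten: this step lies at the lower edge of that span. What to allow for on a next step of this class computed alike: 0.5 kcal/mol around the barrier at M06-2X/def2-TZVP with the class's median added, as in eight of ten or more of these steps. Tried on this step: 20.4 kcal/mol expected, 20.1 kcal/mol found at ωB97M-V/def2-TZVP: off by 0.3 kcal/mol, inside the allowance.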